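The ring in which the bonds change has to be read from the reaction itself: `N#CC[N:3]=[N+:7]=[N-:6].C/[CH:4]=[CH:2]/C1CCCC1>>C[C@H:4]1[N:6]=[N:7][N:3](CC#N)[C@@H:2]1C1CCCC1`. At the saddle point the reacting atoms form a ring of five: N3, N7 and N6 of the azide, C4 and C2 of the alkene. What stands on that ring? N3 carries a methylene with the cyano group, C2 carries the cyclopentyl group and C4 the methyl group. The step drawn here, read from left to right, is a 1,3-dipolar cycloaddition of an azide to an alkene. N3-C2 and N6-C4 are the two new bonds. C2-C4 drops to a single bond, and N3-N7 drops to a single bond.

Where do the geometries come from? The saddle point and the minima on both sides were optimised at B3LYP-D3(BJ)/def2-SVP, and every other level named below is a single point on those geometries. One convention has to be fixed next. Here the level is B3LYP-D3(BJ)/def2-SVP in the gas phase, energies are told in electronic energy and a barrier is measured from the separated molecules, save where something else is named.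

What difference does a change of level make to the barrier of this one saddle point, and of what sign? Take M06-2X/6-31G(d). Set against B3LYP-D3(BJ)/def2-SVP, M06-2X/6-31G(d)//B3LYP-D3(BJ)/def2-SVP raises the barrier, counted from the separated molecules, by 4.2 kcal/mol; both barriers are in electronic energy in the gas phase. And what of M06-2X/6-311+G(d,p)? Set against B3LYP-D3(BJ)/def2-SVP, M06-2X/6-311+G(d,p)//B3LYP-D3(BJ)/def2-SVP raises the barrier, counted from the separated molecules, by 6.0 kcal/mol; both barriers are in electronic energy in the gas phase. One name remains to be tested, ωB97X-D/def2-TZVP. Set against B3LYP-D3(BJ)/def2-SVP, ωB97X-D/def2-TZVP//B3LYP-D3(BJ)/def2-SVP raises the barrier, counted from the separated molecules, by 8.9 kcal/mol; both barriers are in electronic energy in the gas phase.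

Those are differences, and a difference is worth nothing until its reference is known. What, then, are the barriers themselves? The reference in the calculation is an 11.3 kcal/mol barrier in electronic energy above the separated molecules at B3LYP-D3(BJ)/def2-SVP in the gas phase. Next stands a 15.5 kcal/mol barrier in electronic energy above the separated molecules at M06-2X/6-31G(d)//B3LYP-D3(BJ)/def2-SVP in the gas phase. Then comes a 17.3 kcal/mol barrier in electronic energy above the separated molecules at M06-2X/6-311+G(d,p)//B3LYP-D3(BJ)/def2-SVP in the gas phase. The list of barriers closes with a 20.2 kcal/mol barrier in electronic energy above the separated molecules at ωB97X-D/def2-TZVP//B3LYP-D3(BJ)/def2-SVP in the gas phase.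

The saddle point is one end of the question; the other is the product, the closed ring with N3-C2 and N6-C4 in place. Where does it stand against the two reactants? The calculation gives a reaction energy that comes to -32.8 kcal/mol in electronic energy between the separate, relaxed molecules of the two sides at B3LYP-D3(BJ)/def2-SVP in the gas phase. Next stands a reaction energy that comes to -39.9 kcal/mol in electronic energy between the separate, relaxed molecules of the two sides at M06-2X/6-31G(d)//B3LYP-D3(BJ)/def2-SVP in the gas phase. Then comes a reaction energy that comes to -36.7 kcal/mol in electronic energy between the separate, relaxed molecules of the two sides at M06-2X/6-311+G(d,p)//B3LYP-D3(BJ)/def2-SVP in the gas phase. The remaining figure is a reaction energy that comes to -33.5 kcal/mol in electronic energy between the separate, relaxed molecules of the two sides at ωB97X-D/def2-TZVP//B3LYP-D3(BJ)/def2-SVP in the gas phase.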